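Start with what sits at the reacting atoms in `CC[C:1](C)=[C:7]=O.COC(=O)OC[CH:5]=[O:3]>>CC[C@@:1]1(C)[C:7](=O)[O:3][C@@H:5]1COC(=O)OC`: C1 of the ketene carries an ethyl group and a methyl group, and C5 of the aldehyde carries one hydrogen and a methylene group that leads through an oxygen to a methyl carbonate. As drawn, from left to right, this step is a [2+2] cycloaddition of a ketene with a carbonyl compound to a beta-lactone.

The ketene `CC[C:1](C)=[C:7]=O` is built around a chain of three atoms: C1, then C7, then the oxygen on C7. C1 is double-bonded to C7, and C7 is double-bonded to its oxygen. C7 has no other neighbours and carries no hydrogen. C1 has no hydrogen either, and its two alkyl groups differ from each other. The aldehyde `COC(=O)OC[CH:5]=[O:3]` has its reacting double bond between C5 and O3. The carbonate group at the other end of this molecule holds a carbonyl of its own, and none of its bonds changes in this step.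

Two bonds form. C1-C5 forms, a new carbon-carbon bond that joins the alkyl-bearing end of the ketene to the aldehyde carbon. C7-O3 forms, a new carbon-oxygen bond that joins the middle carbon of the ketene to the aldehyde oxygen. C1-C7 drops to a single bond, and C5-O3 drops to a single bond. What is new in the product `CC[C@@:1]1(C)[C:7](=O)[O:3][C@@H:5]1COC(=O)OC` is a four-membered lactone ring: C1 now bears four carbon neighbours, C7 is the ring carbonyl, O3 is the ring oxygen, and C5 holds its hydrogen and the carbonate side chain. Both C1 and C5 are drawn as defined stereocentres.

In this class two molecules meet at the saddle point; level, geometries and harmonic frequencies: B3LYP-D3(BJ)/def2-SVP, gas phase; both barriers count from the separated molecules. Added here is the change in zero-point energy, the energy that a molecule's vibrations keep even at absolute zero. This reaction's barrier: 18.9 kcal/mol in electronic energy, 20.7 kcal/mol with zero-point energy; the correction is +1.8 kcal/mol. Four in five of 380 counted reactions of the class show a correction from +1.2 kcal/mol to +1.9 kcal/mol, median +1.6 kcal/mol. For a further reaction of the class: its electronic barrier plus 1.6 kcal/mol, margin 0.4 kcal/mol: enough in at least four of five counted reactions. This reaction's own sum, 20.5 kcal/mol, misses the computed 20.7 kcal/mol by 0.2 kcal/mol: inside the margin.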